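Start with the bonds that have to be made and broken in `C[N:7]=[N+:5]=[N-:3].C[C:4](C)=[CH:6]C=O>>C[N:7]1[N:5]=[N:3][C:4](C)(C)[C@H:6]1C=O`. The step drawn here, read from left to right, is a 1,3-dipolar cycloaddition of an azide to an alkene. Two bonds have to be made: N7-C6 and N3-C4. Nothing has to be broken outright. N7-N5 drops to a single bond, and C6-C4 drops to a single bond. Between N5 and N3 the drawing shows a double bond on the left of the arrow and a double bond on the right.

The molecule `C[N:7]=[N+:5]=[N-:3]` is methyl azide, a chain of three nitrogens. N7 is the end nitrogen that carries the methyl group, N5 is the middle nitrogen with the formal plus charge, and N3 is the bare end nitrogen with the formal minus charge. The other molecule, `C[C:4](C)=[CH:6]C=O`, is a small unsaturated aldehyde. Its carbon-carbon double bond runs between C4 and C6. C4 carries two methyl groups and no hydrogen. C6 carries one hydrogen and the aldehyde group, whose carbon-oxygen double bond is drawn unchanged on both sides of the arrow. The two ends of the azide therefore meet two quite different alkene carbons: N7 goes to C6, and N3 goes to C4.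

The product, `C[N:7]1[N:5]=[N:3][C:4](C)(C)[C@H:6]1C=O`, is a five-membered ring of three nitrogens and two carbons, with the formal charges of the azide gone. N7 now bears its methyl group and the new bond to C6. C4 bears its two methyl groups and the new bond to N3. C6 bears its hydrogen and the aldehyde group, and it is drawn as a stereocentre.

Counted from the separated molecules: electronic energies, gas phase, geometries from B3LYP-D3(BJ)/def2-SVP throughout. This step's barrier reads 15.1 kcal/mol at B3LYP-D3(BJ)/def2-SVP and 20.1 kcal/mol at ωB97M-V/def2-TZVP, a move by +5.0 kcal/mol. Among the 443 steps of its class computed alike the median move is +6.3 kcal/mol; between +5.4 kcal/mol and +7.2 kcal/mol lie eight of ten: this step lies under the lower end of that span. The barrier at B3LYP-D3(BJ)/def2-SVP with the class's median added came within 0.9 kcal/mol of the barrier at ωB97M-V/def2-TZVP in eight of ten or more of these steps: allow for as much on a next step of the class. For this step the sum did not come within the allowance: 21.4 kcal/mol, 1.3 kcal/mol from its barrier at ωB97M-V/def2-TZVP.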